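Take the diene `Cl/[CH:4]=[CH:9]/[CH:8]=[CH2:6]` and the alkene `COC(=O)[C:2](Br)=[CH2:5]`; all four paths start from this same pair. What differs between them? Look at the ends first. The diene has C6, a methylene end, and C4, which carries the chlorine. The alkene has C5, also a methylene end, and C2, which carries the bromine and the ester group. You can pair these ends in two ways. In the meta paths, C6-C2 and C4-C5 form, and C5 stands between the two substituted ring carbons of the product. In the ortho paths, C6-C5 and C4-C2 form, and those two substituted carbons end up bonded to each other. Each pairing then comes under two names, exo and endo, and that gives you four paths.

Some things are shared. Two new bonds form on each path, C8-C9 rises to a double bond, and C6-C8, C9-C4 and C2-C5 each drop to a single bond. At every transition state the reacting atoms form a ring of six atoms, and the diene is s-cis.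

So what is open? How far has each new bond come at its transition state? How high is each barrier? Does the pairing matter, and does the name?

The charges are IAO charges and the bond orders are of Wiberg's kind, in the IAO basis, at B3LYP-D3(BJ)/def2-SVP.

Begin with the exo meta path, which ends in `COC(=O)[C@@:2]1(Br)[CH2:6][CH:8]=[CH:9][C@H:4](Cl)[CH2:5]1`. What do you find at its saddle point? C6-C2 at the transition state of the exo meta path, 2.41 Å, is longer than C4-C5, 2.10 Å.

Next comes the endo meta path, ending in `COC(=O)[C@@:2]1(Br)[CH2:6][CH:8]=[CH:9][C@@H:4](Cl)[CH2:5]1`. The optimised structure has lengths of 2.42 Å for C6-C2 and 2.09 Å for C4-C5 at the transition state of the endo meta path, and C4-C5 is further along than C6-C2 at the transition state of the endo meta path.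

Now turn to the ortho pairing, where the new bonds join different atoms. The exo ortho path ends in `COC(=O)[C@@:2]1(Br)[CH2:5][CH2:6][CH:8]=[CH:9][C@@H:4]1Cl`, and its saddle point shows lengths of 2.01 Å for C6-C5 and 2.64 Å for C4-C2 at the transition state of the exo ortho path. At the transition state of the exo ortho path, C6-C5 is further along than C4-C2.

The endo ortho path ends in `COC(=O)[C@:2]1(Br)[CH2:5][CH2:6][CH:8]=[CH:9][C@@H:4]1Cl`. Here, C6-C5 at the transition state of the endo ortho path, 1.99 Å, is shorter than C4-C2, 2.68 Å, and at the transition state of the endo ortho path, C4-C2 is less advanced than C6-C5.

Where on the way from reactants to products do these four saddle points stand? The transition state is early in all four paths.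

How high, then, is each barrier? Unless something else is named, an energy here is an electronic energy at ωB97M-V/def2-TZVP on geometries from B3LYP-D3(BJ)/def2-SVP in the gas phase, and a barrier is counted from the separated molecules. The calculation lays the four paths out, in rising order of the barrier in electronic energy above the separated molecules at ωB97M-V/def2-TZVP//B3LYP-D3(BJ)/def2-SVP in the gas phase: the endo ortho path, 15.7 kcal/mol, and the exo ortho path, 15.9 kcal/mol, about the same; the endo meta path, 17.3 kcal/mol, and the exo meta path, 17.9 kcal/mol, about the same.

Now put the two ortho paths side by side. The barrier in electronic energy above the separated molecules at ωB97M-V/def2-TZVP//B3LYP-D3(BJ)/def2-SVP in the gas phase of the endo ortho path and that of the exo ortho path lie 0.2 kcal/mol apart, which counts as about the same. Can you name one of the two? The endo ortho path and the exo ortho path lie too close to name a winner.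

What about one name across the two pairings, endo with endo? The barrier in electronic energy above the separated molecules at ωB97M-V/def2-TZVP//B3LYP-D3(BJ)/def2-SVP in the gas phase of the endo ortho path lies 1.6 kcal/mol below that of the endo meta path.

And the products at the far side of each path? In rising order of the reaction energy in electronic energy between the separate, relaxed molecules of the two sides at ωB97M-V/def2-TZVP//B3LYP-D3(BJ)/def2-SVP in the gas phase: the exo meta path, -50.6 kcal/mol, and the endo ortho path, -50.1 kcal/mol, and the endo meta path, -50.0 kcal/mol, about the same; the exo ortho path, -48.4 kcal/mol.

Now go back to the saddle points and look at one atom, C4, the carbon that carries the chlorine. In rising order of the charge on C4 at the transition state: the endo ortho path, -0.14 e, and the exo ortho path, -0.14 e, about the same; the endo meta path, -0.11 e, and the exo meta path, -0.11 e, about the same.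

Does the charge on C4 go along with the barrier here?

Among the four paths, in every pair that differs in both, the lower barrier in electronic energy above the separated molecules at ωB97M-V/def2-TZVP//B3LYP-D3(BJ)/def2-SVP in the gas phase goes with the more negative charge on C4 at the transition state.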